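Which bonds change in the step `C=[C:3]1[CH-:8][C:9](C)(C)[NH2+:1]1>>C=[C:3]([CH:8]=[C:9](C)C)[NH2:1]`, how far is its barrier corrected, and what margin belongs to a further step of its class? C9 carries two methyl groups and is bonded to N1, which bears two hydrogens and the formal positive charge, and to C8, which bears one hydrogen and the formal negative charge. A class here gathers steps in which the same bonds change; in this step a carbon-nitrogen bond breaks and a carbon-carbon single bond becomes a double bond; its fellow members are steps that start from one molecule, from a public data set, recomputed here. The class takes in which changing bonds share an atom and leaves out all else in a structure; in size the members go up to 10 non-hydrogen atoms. The reactant is a four-membered ring of N1, C3, C8 and C9, with a methylene group doubly bonded to C3 outside the ring. C3 bears no hydrogen and links N1 to C8, so the two charged atoms are joined across the ring through C9 on one side and through C3 on the other. C9-N1 breaks, which opens the ring, and N1 and C9 are then linked through C3 and C8 alone. C9-C8 rises to a double bond. The product is an open-chain diene with neither ring nor formal charge: the new double bond joins C8, now bearing one hydrogen, to C9, now bearing its two methyl groups and no nitrogen, and N1 is a neutral amino group on C3. In this class one molecule passes through the saddle point; its barriers here are measured from the minimum at the reactant end of the path, at B3LYP-D3(BJ)/def2-SVP, on that level's own geometries and harmonic frequencies, the gas ideal at 1 atm, 298.15 K. To the electronic barrier are added the changes in zero-point energy and thermal enthalpy and the entropy term, which is minus the temperature times the change in entropy. In electronic energy the barrier is 7.6 kcal/mol, in free energy 6.5 kcal/mol: this step's correction comes to -1.1 kcal/mol. Four in five of 74 counted steps of the class show a correction from -1.6 kcal/mol to -0.5 kcal/mol, median -1.0 kcal/mol; this step's correction lies inside that range. Taking 1.0 kcal/mol off the electronic barrier of each of these steps gave the one in free energy to within 0.6 kcal/mol in at least four cases in five: the margin to keep. On this step the rule predicts 6.6 kcal/mol, the calculation finds 6.5 kcal/mol, 0.1 kcal/mol away, inside the margin.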